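The bonds to be made in `C=CC[N+:9](=[CH2:8])[O-:4].C/[CH:6]=[CH:5]/[N+](=O)[O-]>>C=CC[N:9]1[CH2:8][C@H:6](C)[C@@H:5]([N+](=O)[O-])[O:4]1` are C8-C6 and O4-C5, and no bond breaks as drawn. The left-hand partner is a nitrone: N9 carries an allyl group, a double bond to the methylene carbon C8 and a single bond to O4, with a formal positive charge on N9 and a formal negative charge on O4. The right-hand partner is a nitroalkene: C6 carries a methyl group, C5 carries the nitro group, and the two carbons share a double bond with the methyl and nitro groups on opposite sides. Read across the arrow, the nitrone supplies the three-atom chain C8, N9, O4 and the nitroalkene supplies the two-atom unit C6, C5. The ends of the chain, C8 and O4, are the atoms that take up new bonds. C8 bonds to C6, the carbon with the methyl group, and O4 bonds to C5, the carbon with the nitro group. In the same step C8-N9 drops to a single bond and C6-C5 drops to a single bond. N9-O4 is drawn as a single bond on both sides of the arrow. The product holds a five-membered ring running N9, C8, C6, C5, O4 and back to N9. This ring has its nitrogen and oxygen side by side, and it keeps the allyl group on N9, the methyl group on C6 and the nitro group on C5. The formal charges on N9 and O4 are gone in the product, while the nitro group is drawn alike on both sides. C6 and C5 are stereocentres in the drawn product. None of the atoms of the allyl double bond is labelled. At the saddle point the reacting atoms form a ring of five atoms, and the shape is exo. No structure was relaxed in a solvent: each number there rests on single points at the gas-phase geometries and is set against the gas phase; energies are electronic, at B3LYP-D3(BJ)/def2-SVP, the barrier counted from the complex of the two partners; 0.5 kcal/mol or less counts as about the same. For this step the calculation finds a barrier of 11.0 kcal/mol in the gas phase. In acetonitrile the conductor-like model raises the barrier by 0.2 kcal/mol and SMD lowers it by 0.4 kcal/mol: both count as about the same as in the gas phase. In toluene the conductor-like model raises the barrier by 0.1 kcal/mol and SMD lowers it by 0.1 kcal/mol: both count as about the same as in the gas phase. In the conductor-like model the barrier comes out about the same in acetonitrile and in toluene: 0.1 kcal/mol apart. The charges are IAO charges. The labelled atoms are C8, N9 and O4 of the nitrone and C6 and C5 of the nitroalkene; at them C8-C6 and O4-C5 form, and C8-N9 and C6-C5 drop to single bonds. At the transition state the labelled atoms bear 0.24 e less charge, signs aside, than at the reactant end of the path. In every 100 of the 7,221 steps computed alike whose labelled atoms bear over 0.10 e less charge, signs aside, at the transition state, acetonitrile in the conductor-like model lowers the barrier in 31, raises it in 32 and leaves it about the same in 37: this step belongs to the 37 with about the same barrier; in SMD acetonitrile leaves this step's barrier about the same.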